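Look at what is on the board, class: `C[C:9](/[CH:5]=[C:2](/c1cccc(F)c1)[CH:7]=[CH2:3])=[C:8]=O>>C[C:9]1=[CH:5][C:2](c2cccc(F)c2)=[CH:7][CH2:3][C:8]1=O`. Start on the left and read along the chain. C8 is the central carbon of a ketene: it carries the oxygen and is double-bonded to C9. C9 bears a methyl group and is joined to C5. C5 is double-bonded to C2, and C2 bears the fluorinated phenyl ring. C2 is also joined to C7, and C7 is double-bonded to C3, a methylene end with no other group on it.

So what has to change? On the right, the product holds a six-membered ring. One new bond closes it: C8-C3. The rest of the chain has to reorganise. C8-C9 drops to a single bond, and so do C5-C2 and C7-C3. C9-C5 rises to a double bond, and so does C2-C7. The step drawn here, read from left to right, is a six-electron ring closure of a dienylketene to a cyclohexa-2,4-dienone.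

That leaves you with some open questions. How close do C8 and C3 get at the transition state? How far has each bond in the chain come by then? And how much does the whole change cost?

Take the distance. The optimised transition state has a C8-C3 distance of 2.23 Å at the transition state, set against a C8-C3 distance of 1.52 Å at the product end of the path. Now for the bonds. Bond orders are Wiberg bond orders in the IAO basis and charges are IAO charges, at B3LYP-D3(BJ)/def2-SVP. What does the new bond look like? The transition state carries a C8-C3 bond order of 0.26 at the transition state, and C8-C3 has made 25% of its change in bond order.

And the chain? The two bonds drawn single on the left and double on the right stand at a C9-C5 bond order of 1.28 and a C2-C7 bond order of 1.20. The three drawn double on the left and single on the right stand at a C8-C9 bond order of 1.43, a C5-C2 bond order of 1.50 and a C7-C3 bond order of 1.64.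

What about the two atoms that are joining? The ketene carbon has a charge of 0.43 e on C8 at the reactant end of the path and a charge of 0.39 e on C8 at the transition state. The methylene end has a charge of -0.28 e on C3 at the reactant end of the path and a charge of -0.32 e on C3 at the transition state.

Where does all this place the transition state on the path? The saddle point is early, and the path runs in one stage.

Now the cost. What follows is free energy (harmonic, 1 atm) at PBE0-D3(BJ)/def2-TZVP on geometries from B3LYP-D3(BJ)/def2-SVP in the gas phase wherever nothing else is named, with each barrier counted from the minimum at the reactant end of the path. How high is the climb? It comes out as a 6.9 kcal/mol barrier in free energy (harmonic, 1 atm) above the minimum at the reactant end of the path at PBE0-D3(BJ)/def2-TZVP//B3LYP-D3(BJ)/def2-SVP in the gas phase. And where does the step end? The calculation gives a -32.1 kcal/mol reaction energy in free energy (harmonic, 1 atm) between the minima at the two ends of the path at PBE0-D3(BJ)/def2-TZVP//B3LYP-D3(BJ)/def2-SVP in the gas phase.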